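`C[C:5]1=[C:8](c2ccccn2)[N:9](C)[C:7](=[O:6])[C:3]1=O`

Let us start with what you can read off the drawing. The reactant holds a ring of five atoms. Walk around it with me. C5 carries a methyl group and is double-bonded to C8. C8 carries a pyridyl group. N9 carries a second methyl group. C7 is a carbonyl carbon with O6 on it, and C3 is a carbonyl carbon too, which closes the ring back to C5. So C7 has two ring neighbours, N9 and C3, and the two carbonyl groups sit side by side. Here is the reaction as drawn: `C[C:5]1=[C:8](c2ccccn2)[N:9](C)[C:7](=[O:6])[C:3]1=O>>C[C:5](/[C:8](c1ccccn1)=[N:9]/C)=[C:3]=O.[C-:7]#[O+:6]`. As drawn, from left to right, this step is a loss of carbon monoxide from a pyrrole-2,3-dione to an imidoylketene.

What has to happen to the bonds? Look at the right of the arrow, where two species stand. One is an open chain in which C3 keeps its oxygen and C5 its methyl group, while C8 keeps the pyridyl group and N9 its methyl group. The other is carbon monoxide, built from C7 and O6. So N9-C7 and C7-C3 break, and both of these bonds belong to the same carbon. In the chain that remains, C8-N9 rises to a double bond, C5-C8 drops to a single bond, and C3-C5 rises to a double bond, while in the departing carbon monoxide C7-O6 rises to a triple bond.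

What might you anticipate from the structures alone? The forecaster reasoned that C7-C3 would be weak and easily stretched because it joins two carbonyl carbons. The forecaster thought that stretching it would also let C3 and C5 begin to form the ketene. The forecaster argued that donation from the nitrogen lone pair would stiffen the amide bond N9-C7. On that picture C7-C3 should break well ahead of N9-C7. The nitrogen would hold the departing carbonyl until the ketene was largely formed. The forecaster concluded that the path would run in two stages. A ketene plus carbon monoxide was expected to lie uphill in electronic energy, so the transition state should be late and product-like. The forecaster judged the barrier from the resistance of the amide bond.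

Now it is time to follow the atoms. Energies are given in electronic energy at B3LYP-D3(BJ)/def2-SVP in the gas phase, unless something else is named, and a barrier is counted from the minimum at the reactant end of the path. By bond order is meant the Wiberg bond order in the IAO basis, by charge the IAO charge. You will watch two bonds all along the path, N9-C7 and C7-C3, each with its length and its bond order. Keep your eye on C7, the atom that has to leave.

Where do these bonds stand on the way up? 24% into the stretch of the path in which the bonds change, the electronic energy at B3LYP-D3(BJ)/def2-SVP in the gas phase stands at 30.6 kcal/mol above the minimum at the reactant end of the path; N9-C7 is 1.59 Å long (bond order 0.88), C7-C3 is 1.91 Å long (0.66).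

Next, look for the top of the path. Where does the transition state lie? The transition state comes at 59% of the stretch of the path in which the bonds change. And how high is it? The calculation arrives at a barrier of 52.2 kcal/mol in electronic energy above the minimum at the reactant end of the path at B3LYP-D3(BJ)/def2-SVP in the gas phase. Beside that stands a barrier of 48.6 kcal/mol in electronic energy above the minimum at the reactant end of the path at ωB97M-V/def2-TZVP//B3LYP-D3(BJ)/def2-SVP in the gas phase. For the height, the blind forecast of 39.0 kcal/mol for the barrier in electronic energy above the minimum at the reactant end of the path at B3LYP-D3(BJ)/def2-SVP in the gas phase lies 13.2 kcal/mol under the calculated value. Turning to the position of the saddle point, the blind forecast that the transition state would be late holds: judged by how far the bond changes have come, the transition state is late.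

Do the two breaking bonds change together or one after the other? N9-C7 is half changed at 38% of the stretch of the path in which the bonds change, and C7-C3 is half changed at 42% of that stretch. The blind forecast that C7-C3 would change before N9-C7 along the path stays open: the calculation does not settle it.

And what of the shape of the path as a whole? The forecast that the path would run in two stages does not hold: the path runs in one stage.

Now step past the transition state and look at C7 again, with its two bonds to N9 and C3. 98% into the stretch of the path in which the bonds change, the electronic energy at B3LYP-D3(BJ)/def2-SVP in the gas phase stands at 48.1 kcal/mol above the minimum at the reactant end of the path; N9-C7 is 2.48 Å long (bond order 0.12), C7-C3 is 2.81 Å long (0.03). At 98% of that stretch the path is not yet at its end: the energy there lies 5.1 kcal/mol above the minimum at the product end of the path. The step has a reaction energy in electronic energy between the minima at the two ends of the path at B3LYP-D3(BJ)/def2-SVP in the gas phase that comes to 43.0 kcal/mol. On the same geometries the more reliable ωB97M-V/def2-TZVP gives this step a reaction energy of +33.3 kcal/mol.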